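In `CO[C@:10]12[CH:8]=[CH:7][C@H:3]([C:4](=O)[O:2]1)[C:6](C)=[C:11]2OC>>CO[c:10]1[cH:8][cH:7][cH:3][c:6](C)[c:11]1OC.O=[C:4]=[O:2]`, two bonds have to break, C3-C4 and C10-O2, and with them C4 and O2 leave as carbon dioxide, in which C4 now bears two doubly bonded oxygens; no new bond joins atoms that were apart. The reactant is a lactone. Its carbon ring runs from C3 through C7, C8, C10, C11 and C6 back to C3, with one double bond between C7 and C8 and another between C6 and C11. The lactone unit links two atoms of that ring: C4 stands on C3 and carries a carbonyl oxygen, and O2 joins C4 to C10. Within the carbon ring, C7 and C8 lie between C3 and C10 on one side, C6 and C11 on the other. C3 bears a hydrogen; of its ring neighbours, C7 bears a hydrogen and C6 a methyl group. C10 bears a methoxy group; of its ring neighbours, C8 bears a hydrogen and C11 a second methoxy group. The carbon ring left behind is a new benzene ring, where C3 bears a hydrogen as its one substituent and C10 a methoxy group.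

This reaction's class has a card (a summary in numbers, counted over reactions of one class), which rests on 47 reactions of our own computing; each is, as drawn, a retro-Diels-Alder loss of carbon dioxide from the bicyclic adduct of a 2-pyrone and an alkyne; these reactions all start from the adduct of 2-pyrone, or a 2-pyrone with one group at position 3, 4, 5 or 6, and a disubstituted alkyne; in all they have 11 to 15 non-hydrogen atoms. All energies here are electronic, at ωB97M-V/def2-TZVP//B3LYP-D3(BJ)/def2-SVP in the gas phase, and a barrier is measured from the minimum at the reactant end of the path. With 19.2 kcal/mol as their median, eight of ten of the card's barriers fall between 16.9 kcal/mol and 21.3 kcal/mol. For a member left out, the estimate by the others' median lies 1.9 kcal/mol from its calculated barrier on the mean; it comes within two kcal/mol for 68% of the members. This reaction's own estimate, made without it, is 19.3 kcal/mol. Computed, this reaction's barrier comes to 11.1 kcal/mol. Held against the range that eight in ten of the card's barriers fill, this barrier lies under its lower end. At 8.2 kcal/mol too high, the estimate's miss is larger than the card's mean error of 1.9 kcal/mol. At the saddle point, eight of ten of the card's reactions show C3-C4 at 1.67 Å to 1.81 Å; estimate 1.74 Å, calculation 1.65 Å; eight of ten of the card's reactions show C10-O2 at 1.88 Å to 1.96 Å; estimate 1.93 Å, calculation 1.92 Å.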